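Which bonds change in the reaction `C[CH:3]=[C:7]=O.O=[N+]([O-])c1cccc([CH:9]=[O:2])c1>>C[C@H:3]1[C:7](=O)[O:2][C@H:9]1c1cccc([N+](=O)[O-])c1`, and how far does the barrier of this step differ from one setting of the calculation to the next?

Start with the groups on the reacting atoms. C3 is the end of the ketene that carries a methyl group and one hydrogen, and it is doubly bonded to C7. C7 is the central carbon of the ketene: it bears no hydrogen, only a double bond to C3 and a double bond to its oxygen. C9 is the aldehyde carbon: it carries one hydrogen and the aryl ring, and it is doubly bonded to O2. On that ring the nitro group stands meta to the carbon that bears C9, so one ring carbon lies between the two substituted positions. The only formal charges in the drawings stand inside the nitro group, and that group passes unchanged from the aldehyde to the product.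

Now read the product `C[C@H:3]1[C:7](=O)[O:2][C@H:9]1c1cccc([N+](=O)[O-])c1`. Every atom of both reactants is still there, so the step is an addition. The drawing holds a four-membered ring of three carbons and one oxygen, with a carbonyl group in the ring next to that oxygen: the product is a lactone. Tracing the labels, C3 is now joined to C9 and C7 is now joined to O2, so a ring closes through both new bonds. C3-C9 forms and C7-O2 forms: two bonds form. C3-C7 drops to a single bond, and C9-O2 drops to a single bond. The oxygen on C7 stays doubly bonded and becomes the carbonyl oxygen of the lactone. C3 keeps its methyl group and hydrogen, C9 keeps its hydrogen and aryl ring, and each of the two now bears four different substituents, which makes both of them stereocentres.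

No structure was relaxed in a solvent: each number there rests on single points at the gas-phase geometries and is set against the gas phase; energies are electronic, at B3LYP-D3(BJ)/def2-SVP, the barrier counted from the complex of the two partners; 0.5 kcal/mol or less counts as about the same. In the calculation, the addition of the aldehyde to the ketene has a barrier of 24.9 kcal/mol in the gas phase. The conductor-like model lowers the barrier by 0.2 kcal/mol in acetonitrile and lowers it by 0.1 kcal/mol in toluene: both count as about the same as in the gas phase. SMD lowers the barrier by 0.5 kcal/mol in acetonitrile and lowers it by 0.5 kcal/mol in toluene: both count as about the same as in the gas phase. Which of the two continuum models is used, the conductor-like one or SMD, moves the barrier by no more than 0.5 kcal/mol for either solvent. The charges are IAO charges. The labelled atoms are C3, the methyl-bearing carbon of the ketene, C7, its central carbon, C9, the aldehyde carbon, and O2, the aldehyde oxygen; at these four atoms C3-C9 forms, C7-O2 forms, C3-C7 drops to a single bond and C9-O2 drops to a single bond. Signs aside, the labelled atoms bear 0.12 e less charge at the transition state than at the reactant end of the path. Of every 100 steps computed alike whose labelled atoms bear over 0.10 e less charge, signs aside, at the transition state, acetonitrile in the conductor-like model lowers the barrier in 31, leaves it about the same in 35 and raises it in 34: this step is one of the 35 with about the same barrier; in SMD acetonitrile leaves this step's barrier about the same.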